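`C[C:1]1=[CH:5][CH:7]=[CH:8][S:6][C:9]1(C)C`

The bonds to be made and broken here, or changed in order, are S6-C9, S6-C8, C9-C1, C1-C5, C5-C7 and C7-C8, as drawn in `C[C:1]1=[CH:5][CH:7]=[CH:8][S:6][C:9]1(C)C>>C[C:1](/[CH:5]=[CH:7]\[CH:8]=[S:6])=[C:9](C)C`.

The step drawn here, read from left to right, is a six-electron ring opening of a 2H-thiopyran, in which the bond from sulfur to the saturated ring carbon breaks, to an open-chain thiocarbonyl compound with a cis middle double bond.

What does the reactant hold? A six-membered ring runs S6, C8, C7, C5, C1, C9. C9 bears two methyl groups, C1 bears one methyl group, and C5, C7 and C8 each bear one hydrogen; the ring double bonds are C1-C5 and C7-C8.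

What is lost? S6-C9 breaks, which opens the ring.

What is new in the chain? S6-C8 rises to a double bond, and S6 is now bonded to C8 alone. C9-C1 rises to a double bond, and C5-C7 rises to a double bond. C1-C5 and C7-C8 each drop to a single bond.

Geometries from B3LYP-D3(BJ)/def2-SVP; on them electronic energies in the gas phase, barriers from the reactant at its lowest located minimum.

Between B3LYP-D3(BJ)/def2-SVP and B3LYP-D3(BJ)/def2-TZVP this step's barrier moves by +0.2 kcal/mol: from 24.4 kcal/mol to 24.6 kcal/mol.

The median move among 290 steps of its class computed alike is +0.3 kcal/mol; eight of ten of those steps lie between +0.1 kcal/mol and +0.7 kcal/mol: this step lies inside that span.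

A small median move, +0.3 kcal/mol: the allowance is what to mind; on a next step computed alike the B3LYP-D3(BJ)/def2-SVP barrier and the class's median together estimate the barrier that B3LYP-D3(BJ)/def2-TZVP would give, allowance 0.4 kcal/mol: the sum lay that near in eight of ten or more of the steps counted.

With nothing added this step's barriers at B3LYP-D3(BJ)/def2-SVP and at B3LYP-D3(BJ)/def2-TZVP lie 0.2 kcal/mol apart; after the median is added the sum, 24.7 kcal/mol, stands 0.1 kcal/mol away, within the allowance.

This step is one of the 290 steps counted. With the geometries unchanged, a better level, ωB97M-V/def2-TZVP, gives this step a barrier of 32.7 kcal/mol.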